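`Fc1c(F)c(F)c([C:2]#[N+:4][N-:8][C:7](C(F)(F)F)=[CH2:6])c(F)c1F`

Start with what sits on the reacting atoms. C2 carries the pentafluorophenyl ring and is bonded to N4. C7 carries the trifluoromethyl group and is bonded to N8. C6 is a terminal methylene end, double-bonded to C7. Formal charges as drawn: plus on N4, minus on N8. The step in full: `Fc1c(F)c(F)c([C:2]#[N+:4][N-:8][C:7](C(F)(F)F)=[CH2:6])c(F)c1F>>Fc1c(F)c(F)c([C:2]2=[N:4][N:8]=[C:7](C(F)(F)F)[CH2:6]2)c(F)c1F`. As drawn, from left to right, this step is a 1,5-electrocyclisation of an N-vinyl nitrile imine.

Reading the two sides against each other, C2-C6 is the new bond, and it closes a ring. C7-C6 drops to a single bond, N8-C7 rises to a double bond, and C2-N4 is drawn triple on the left and double on the right. The drawn product has a five-membered ring with its two nitrogens next to each other, and it carries no formal charges.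

The saddle point and the minima on both sides were optimised at B3LYP-D3(BJ)/def2-SVP in the gas phase. Every other level here is a single point on those geometries. What happens to the barrier on going from there to B3LYP-D3(BJ)/def2-TZVP, with the basis set changed? And on going to ωB97X-D/def2-SVP, with the basis set kept and the functional changed? How high is the barrier at each level?

Energies are given in electronic energy at B3LYP-D3(BJ)/def2-SVP in the gas phase and a barrier is counted from the reactant at its lowest located minimum, unless something else is named. Take the basis set first: set against B3LYP-D3(BJ)/def2-SVP, B3LYP-D3(BJ)/def2-TZVP//B3LYP-D3(BJ)/def2-SVP lowers the barrier, counted from the reactant at its lowest located minimum, by 1.6 kcal/mol; both barriers are in electronic energy in the gas phase. Then the functional: set against B3LYP-D3(BJ)/def2-SVP, ωB97X-D/def2-SVP//B3LYP-D3(BJ)/def2-SVP moves the barrier, counted from the reactant at its lowest located minimum, by 0.8 kcal/mol: the two values count as about the same; both barriers are in electronic energy in the gas phase.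

Now the barriers themselves. Level after level on the same structures (the saddle point and the minima on both sides, from B3LYP-D3(BJ)/def2-SVP), the barrier in electronic energy above the reactant at its lowest located minimum in the gas phase reads 19.9 kcal/mol at B3LYP-D3(BJ)/def2-SVP, 18.3 kcal/mol at B3LYP-D3(BJ)/def2-TZVP and 19.1 kcal/mol at ωB97X-D/def2-SVP.

One question remains for my notes: how far apart do the two ends of the step lie at each of the three levels? The calculation gives a -35.3 kcal/mol reaction energy in electronic energy between the reactant and the product, each at its lowest located minimum at B3LYP-D3(BJ)/def2-SVP in the gas phase. Next comes a -35.7 kcal/mol reaction energy in electronic energy between the reactant and the product, each at its lowest located minimum at B3LYP-D3(BJ)/def2-TZVP//B3LYP-D3(BJ)/def2-SVP in the gas phase. Third comes a -43.1 kcal/mol reaction energy in electronic energy between the reactant and the product, each at its lowest located minimum at ωB97X-D/def2-SVP//B3LYP-D3(BJ)/def2-SVP in the gas phase. Outside that comparison, ωB97M-V/def2-TZVP, which benchmarks usually find more accurate, gives this step a reaction energy of -47.5 kcal/mol on the same geometries. ωB97M-V/def2-TZVP also gives this step a barrier of 14.8 kcal/mol, though there it is not clearly the better level.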